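`CC(C)(C)[N+:5](=[CH2:2])[O-:6].Cl[C:4]#[CH:1]`

Notes to self: start with the ring of five atoms in which the bonds change, C2, N5, O6, C4 and C1, and with the drawing: `CC(C)(C)[N+:5](=[CH2:2])[O-:6].Cl[C:4]#[CH:1]>>CC(C)(C)[N:5]1[CH2:2][CH:1]=[C:4](Cl)[O:6]1`.

As drawn, from left to right, this step is a 1,3-dipolar cycloaddition of a nitrone to an alkyne.

The left side has two molecules. The nitrone `[CH2:2]=[N+:5]([O-:6])C(C)(C)C` carries a tert-butyl group on N5, and its reacting stretch runs from the methylene end C2 through N5 to O6. C2 is double-bonded to N5; N5 bears a formal positive charge and O6 a formal negative charge. The alkyne `[CH:1]#[C:4]Cl` has a triple bond between C1 and C4, with hydrogen on C1 and chlorine on C4. The right side has one molecule, `CC(C)(C)N1CC=C(Cl)O1`, a neutral ring of five atoms.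

Two bonds are new on the product side. C2-C1 forms between the methylene end and the hydrogen-bearing alkyne carbon. O6-C4 forms between the nitrone oxygen and the chlorine-bearing carbon. As drawn, no bond breaks outright. C2-N5 drops to a single bond, and C1-C4 is drawn as a double bond in place of the triple one. The formal charges on N5 and O6 are gone in the product, and the two atoms stand bonded to each other in the ring, with single bonds alone at either atom. C4 ends as a ring carbon bearing chlorine and O6, at one end of the ring's double bond.

The class is one in which two molecules become one; both reaction energies are differences between the separate, relaxed molecules of the two sides, product side less reactant side; everything here is at B3LYP-D3(BJ)/def2-SVP in the gas phase, the geometries and harmonic frequencies too. The correction of this step is +3.6 kcal/mol: its reaction energy is -54.0 kcal/mol in electronic energy and -50.4 kcal/mol with zero-point energy. The correction is a change in zero-point energy, the energy that every vibration keeps even at absolute zero: two molecules end as one, so free motion has turned into further vibrations, and the product side holds more zero-point energy. For the 22,029 computed steps of whatever class in which two molecules become one, the largest with 28 non-hydrogen atoms, the corrections centre on a median of +4.5 kcal/mol, with four in five between +3.4 kcal/mol and +5.6 kcal/mol; for a step whose class is not counted, that gives: electronic reaction energy plus 4.5 kcal/mol, margin 1.1 kcal/mol. That count is mostly of cycloadditions, though, and a whole class of any kind can lie outside its margin. The 424 steps counted for this class have their median correction at +3.9 kcal/mol, and four in five of the corrections lie between +3.3 kcal/mol and +4.3 kcal/mol; this step's own correction lies inside that range. The finer rule puts the reaction energy with zero-point energy of a further step of the class at its electronic reaction energy plus 3.9 kcal/mol, margin 0.6 kcal/mol, that range's farthest reach from its median; the margins told here describe the correction's spread, not the reaction energy's accuracy. On this step the coarser rule gives -49.5 kcal/mol against -50.4 kcal/mol computed: 0.9 kcal/mol apart, inside the coarser rule's margin of 1.1 kcal/mol. By the class's rule the estimate is -54.0 kcal/mol plus 3.9 kcal/mol, or -50.1 kcal/mol: a gap of 0.3 kcal/mol to the computed -50.4 kcal/mol, inside that rule's margin of 0.6 kcal/mol; of the two the class's rule lands nearer.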